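`Cl[C:9]([CH:1]=[CH2:6])=[CH2:5].CO/[CH:4]=[CH:2]/C=O`

Start from what is drawn. The diene is `[CH2:6]=[CH:1][C:9](=[CH2:5])Cl`: chlorine on C9, the methylene end C5 next to it, and the other methylene end C6 on C1. Its partner is an alkene with an aldehyde group on C2 and the varied group on C4: methoxy in `CO/[CH:4]=[CH:2]/C=O`, trifluoromethyl in `O=C/[CH:2]=[CH:4]/C(F)(F)F`. That group sits directly on an atom that gains a bond. Reading across to the product, C6-C2 forms and C5-C4 forms, and the new ring has six atoms. C1-C9 rises to a double bond, C6-C1 drops to a single bond, C9-C5 drops to a single bond, and C2-C4 drops to a single bond.

The forecaster reasoned that the methoxy group would feed electron density onto C4 and work against the aldehyde group. The forecaster judged that the double bond of the methoxy partner would be deactivated toward the diene. It reasoned that the trifluoromethyl group would cooperate with the aldehyde group and leave C4 ready to bond to C5. The forecaster concluded that the trifluoromethyl member would have the lower barrier, and it guessed a figure for the gap.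

What follows is electronic energy at ωB97M-V/def2-TZVP on geometries from B3LYP-D3(BJ)/def2-SVP in the gas phase wherever nothing else is named, with each barrier counted from the separated molecules. On the direction of the effect: the blind forecast that the trifluoromethyl member would have the lower barrier holds: the barrier in electronic energy above the separated molecules at ωB97M-V/def2-TZVP//B3LYP-D3(BJ)/def2-SVP in the gas phase for the methoxy member, 24.2 kcal/mol, is higher than that for the trifluoromethyl member, 14.7 kcal/mol. The blind forecast of 4.0 kcal/mol for the gap by which the trifluoromethyl member would lie below the other, both barriers taken in electronic energy above the separated molecules at ωB97M-V/def2-TZVP//B3LYP-D3(BJ)/def2-SVP in the gas phase, came out 5.5 kcal/mol too small. In the calculation, the barrier in electronic energy above the separated molecules at ωB97M-V/def2-TZVP//B3LYP-D3(BJ)/def2-SVP in the gas phase of the methoxy member lies 9.5 kcal/mol above that of the trifluoromethyl member. For comparison, the barrier in electronic energy above the separated molecules at B3LYP-D3(BJ)/def2-SVP in the gas phase for the methoxy member, 17.2 kcal/mol, is higher than that for the trifluoromethyl member, 6.7 kcal/mol.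

Now each transition state, one bond at a time. The varied group stands on C4. The bond to ask about next is C5-C4. C5-C4 at the transition state of the methoxy member, 1.95 Å, is shorter than that bond at the transition state of the trifluoromethyl member, 2.09 Å. The bond orders are of Wiberg's kind, in the IAO basis, at B3LYP-D3(BJ)/def2-SVP. The share of its change in bond order that C5-C4 has made at the transition state of the trifluoromethyl member, 44%, is smaller than that at the transition state of the methoxy member, 53%.

Then the other new bond, at the aldehyde-bearing carbon. The optimised structures show C6-C2 at 2.56 Å at the transition state of the trifluoromethyl member and C6-C2 at 2.53 Å at the transition state of the methoxy member. The share of its change in bond order that C6-C2 has made at the transition state of the trifluoromethyl member, 22%, and that at the transition state of the methoxy member, 27%, are about the same. Within each member, C5-C4 is further along than C6-C2 at the transition state of the trifluoromethyl member, and at the transition state of the methoxy member, C5-C4 is further along than C6-C2. As for where the saddle points sit on the path, the transition state is early in both members.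

The step ends in `CO[C@@H]1CC(Cl)=CC[C@H]1C=O` for methoxy and `O=C[C@@H]1CC=C(Cl)C[C@H]1C(F)(F)F` for trifluoromethyl. The reaction energy in electronic energy between the separate, relaxed molecules of the two sides at ωB97M-V/def2-TZVP//B3LYP-D3(BJ)/def2-SVP in the gas phase for the trifluoromethyl member, -50.6 kcal/mol, is lower than that for the methoxy member, -38.9 kcal/mol.

Does the C5-C4 distance at the transition state go along with the barrier here?

In this pair the lower barrier in electronic energy above the separated molecules at ωB97M-V/def2-TZVP//B3LYP-D3(BJ)/def2-SVP in the gas phase goes with the longer C5-C4 distance at the transition state.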